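The bonds to be made and broken in `N#CC[N:1]=[N+:9]=[N-:6].CO/[CH:2]=[CH:8]/C>>CO[C@H:2]1[N:1](CC#N)[N:9]=[N:6][C@@H:8]1C` come to this: N1-C2 and N6-C8 form, and no bond is lost outright. As drawn, from left to right, this step is a 1,3-dipolar cycloaddition of an azide to an alkene. The azide `N#CC[N:1]=[N+:9]=[N-:6]` is a chain of three nitrogen atoms, N1, N9 and N6, with a cyanomethyl group on N1: a methylene carbon that carries the cyano group on its other side. As drawn, N1 is doubly bonded to N9, N9 carries the formal positive charge, and N6, the open end of the chain, carries the formal negative charge and has no substituent. The cyano group stands apart from the reacting atoms, separated from N1 by the methylene carbon. The alkene `CO/[CH:2]=[CH:8]/C` has its double bond between C2 and C8. C2 bears a methoxy group and one hydrogen, C8 bears a methyl group and one hydrogen, and the two substituents are drawn trans across the double bond. The two ends of the azide chain meet the two alkene carbons: N1 joins C2, the carbon that bears the oxygen, and N6 joins C8, the carbon that bears the methyl group. N1-N9 drops to a single bond, and C2-C8 drops to a single bond. The product `CO[C@H:2]1[N:1](CC#N)[N:9]=[N:6][C@@H:8]1C` holds a new five-membered ring of N1, C2, C8, N6 and N9, and its formal charges are gone. C2 and C8 are now drawn as stereocentres. Barriers from the separated molecules, in electronic energy, in the gas phase, on geometries optimised at B3LYP-D3(BJ)/def2-SVP. This step's barrier is 10.3 kcal/mol at B3LYP-D3(BJ)/def2-SVP and 14.4 kcal/mol at B3LYP-D3(BJ)/def2-TZVP: it moves by +4.1 kcal/mol. The class's own record, 443 steps computed alike: a median move of +4.2 kcal/mol, eight of ten from +3.4 kcal/mol to +5.3 kcal/mol: this step lies inside that span. For a next step of this class computed alike: add the class's median to the barrier at B3LYP-D3(BJ)/def2-SVP and allow for 1.1 kcal/mol: so near the sum came to the barrier at B3LYP-D3(BJ)/def2-TZVP in eight of ten or more of these steps. Tried on this step: 14.5 kcal/mol expected, 14.4 kcal/mol found at B3LYP-D3(BJ)/def2-TZVP: off by 0.1 kcal/mol, inside the allowance.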